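How close can a forecast made from the drawn structures alone come to this step's barrier and its transition state?

The forecaster could see the two structures and which bonds change; it could see no number of the calculation. Let us read the same drawing, slowly, the way it had to be read: `CC[C:3](=O)[N:6](C)/[CH:8]=[N:1]/COC>>CC[C:3](=O)[N:1](COC)/[CH:8]=[N:6]/C`

On the left, C3 is the carbonyl carbon of the propanoyl group and is bonded to N6. N6 also carries a methyl group and is joined to C8. C8 is double-bonded to N1, and N1 carries the methoxymethyl group. On the right, C3 is bonded to N1, and the double bond connects C8 with N6. C3-N1 forms and C3-N6 breaks in the same step. In the drawing, N6-C8 rises to a double bond and C8-N1 drops to a single bond.

The step drawn here, read from left to right, is a 1,3-shift of an acyl group between the two nitrogens of an amidine.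

Now follow the forecaster's thinking. The forecaster reasoned that N1 would use its lone pair to attack C3. It expected this attack to close a ring through C3, N6, C8 and N1. The forecaster pictured C3-N6 stretching as C3-N1 formed, in one concerted event. It expected both partial bonds to be long and close in length. It expected C3-N1 to be the longer of the two, since N1 would still be arriving and N6 would keep some of its original bonding.

The forecaster judged the methyl and methoxymethyl groups to be alkyl-type groups of comparable donor ability. It inferred that reactant and product would lie close in energy, and that the transition state would sit near the midpoint. For the height of the climb, the forecaster argued that the cyclic arrangement would cost energy. It thought the amide conjugation of the reactant would be partly sacrificed, and it thought the amidine would lose some of its conjugation too. It also reasoned that the intramolecular closure and the activated acyl carbon would ease the climb. The forecaster concluded with a figure for the barrier, a length for each of the two bonds, and a central transition state.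

Now we can put those commitments beside the calculation, one at a time. Begin with the bond that is lost. The reactant end of the path has C3-N6 at 1.41 Å at the reactant end of the path, and the transition state has C3-N6 at 1.72 Å at the transition state. The forecast of 1.88 Å for C3-N6 turned out 0.16 Å too long.

Next take the new bond. The product end of the path has C3-N1 at 1.41 Å at the product end of the path, and the transition state has C3-N1 at 1.76 Å at the transition state. The forecast of 1.95 Å for C3-N1 turned out 0.19 Å too long. Set side by side, C3-N1 at the transition state, 1.76 Å, is longer than C3-N6, 1.72 Å.

Lengths tell only part of the story, so we need a measure of bonding as well. The bond orders are of Wiberg's kind, in the IAO basis and the charges are IAO charges, at B3LYP-D3(BJ)/def2-SVP.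

With that settled, where does the saddle point stand between the two ends? Around C3, the calculation shows a C3-N1 bond order of 0.56 at the transition state and a C3-N6 bond order of 0.58. Inside the amidine unit it shows an N6-C8 bond order of 1.50 and a C8-N1 bond order of 1.41. C3-N1 has made 51% of its change in bond order, and C3-N6 has made 47% of its change in bond order. On average the two forming and breaking bonds stand at 49% of their change in bond order. The blind forecast that the transition state would be central holds: this is a central transition state. C3-N1 and C3-N6 are about equally far along at the transition state.

The motion across the saddle point can be read as well. The transition state has a single imaginary frequency of 295i cm-1. C3-N1 makes up 55% of the stretching of the two forming and breaking bonds in the imaginary mode, and C3-N6 makes up 45% of the stretching of the two forming and breaking bonds in the imaginary mode.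

Then look at the three atoms at the heart of the shift, each at both points of the path. The carbonyl carbon appears as C3 with a charge of 0.43 e at the reactant end of the path, beside C3 with a charge of 0.44 e at the transition state. On the nitrogen that starts out bonded to the acyl group we find N6 with a charge of -0.16 e at the reactant end of the path, beside N6 with a charge of -0.21 e at the transition state. On the other nitrogen we find N1 with a charge of -0.35 e at the reactant end of the path, beside N1 with a charge of -0.29 e at the transition state.

That leaves the height of the climb, and one convention comes ahead of it. Unless something else is named, barriers are counted from the reactant at its lowest located minimum and given in electronic energy, in the gas phase, at B3LYP-D3(BJ)/def2-TZVP//B3LYP-D3(BJ)/def2-SVP. The calculation puts this step at a barrier of 37.9 kcal/mol at B3LYP-D3(BJ)/def2-TZVP//B3LYP-D3(BJ)/def2-SVP in the gas phase, in electronic energy, above the reactant at its lowest located minimum. The blind forecast of 28.0 kcal/mol for the barrier in electronic energy above the reactant at its lowest located minimum at B3LYP-D3(BJ)/def2-TZVP//B3LYP-D3(BJ)/def2-SVP in the gas phase turned out 9.9 kcal/mol too low.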